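What happens to the bonds in `C[C:5](=[O:3])[C:4](C1OCCO1)=[C:8]=[O:10].CO[C:7]#[CH:2]>>CO[c:7]1[o:3][c:5](C)[c:4](C2OCCO2)[c:8](=[O:10])[cH:2]1`, and how high is the barrier of this step? In the alpha-oxoketene `C[C:5](=[O:3])[C:4](C1OCCO1)=[C:8]=[O:10]`, C4 carries three groups: the ketene carbon C8, which bears O10; the acetyl carbon C5, which bears a methyl group and the carbonyl oxygen O3; and a dioxolane ring, joined through the carbon between its two ring oxygens. In the alkyne `CO[C:7]#[CH:2]`, C7 carries a methoxy group, C2 carries a hydrogen atom, and a triple bond joins the two. The atoms O3, C5, C4 and C8 make a chain of four, and C7 and C2 are the two ends of the alkyne.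

The step drawn here, read from left to right, is a [4+2] cycloaddition of an alpha-oxoketene with an alkyne to a 4H-pyran-4-one.

Two bonds form. O3 joins C7, the alkyne carbon with the methoxy group, and C8 joins C2, the alkyne carbon with the hydrogen atom. Along the chain of four, the drawn bonds shift: O3-C5 drops to a single bond, C5-C4 rises to a double bond, and C4-C8 drops to a single bond. C7-C2 drops from a triple bond to a double bond. No atom is lost, and the product holds every atom of both reactants.

The product `CO[c:7]1[cH:2][c:8](=[O:10])[c:4](C2OCCO2)[c:5](C)[o:3]1` has a new six-membered ring with one oxygen atom in it. In that ring, O3 bridges C5 and C7, and C8 stands between C4 and C2 as a carbonyl carbon bearing O10. The methyl group sits on C5, the dioxolane ring on C4, the methoxy group on C7 and the hydrogen atom on C2.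

Geometries from B3LYP-D3(BJ)/def2-SVP; on them electronic energies in the gas phase, barriers from the separated molecules. This step's barrier is 12.0 kcal/mol at M06-2X/def2-TZVP and 12.1 kcal/mol at ωB97M-V/def2-TZVP: it moves by +0.1 kcal/mol. Eight of ten of the 127 steps of its class computed alike show a move between -1.6 kcal/mol and -0.3 kcal/mol, with a median of -1.0 kcal/mol: this step lies over the upper end of that span. The barrier at M06-2X/def2-TZVP with the class's median added came within 0.7 kcal/mol of the barrier at ωB97M-V/def2-TZVP in eight of ten or more of these steps: allow for as much on a next step of the class. For this step the sum did not come within the allowance: 11.0 kcal/mol, 1.1 kcal/mol from its barrier at ωB97M-V/def2-TZVP; taken as it is, the barrier at M06-2X/def2-TZVP misses that at ωB97M-V/def2-TZVP by 0.1 kcal/mol; this step is itself among the 127 steps counted.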